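Student: Which bonds change when this anion loses carbon dioxide?

Tutor: Take it slowly, and start at the reactant end of the path, with the left side of this reaction: `CC1(C)C[C:3]([C:4](=[O:10])[O-:8])([N+:5](=[O:7])[O-:6])C1>>CC1(C)C[C:3](=[N+:5]([O-:7])[O-:6])C1.[C:4](=[O:10])=[O:8]`. The step drawn here, read from left to right, is a loss of carbon dioxide from a nitroacetate anion.

Read the left side atom by atom. C3 is a member of a four-membered ring, and the ring atom opposite C3 carries two methyl groups. C3 has two ring neighbours and two further groups: the carboxylate group, attached through C4, and the nitro group, attached through N5. On C4 sit O10, drawn with a double bond, and O8, drawn with a single bond and the negative charge. N5 carries a formal positive charge; O7 is drawn double to it, and O6 is drawn single with a negative charge.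

Now compare the right side. One bond breaks as drawn, C4-C3, and no new bond forms between separate atoms. C4 goes off with O8 and O10 as carbon dioxide, and C4-O8 rises to a double bond. On the ring, C3-N5 rises to a double bond, and N5-O7 drops to a single bond. O6 and O7 both stand with a negative charge on the right, and N5 stays positive.

Two matters stay open from the drawing alone: where the top of the climb lies, and how high it stands. So let us walk along the path itself. Unless something else is named, barriers are counted from the minimum at the reactant end of the path and given in electronic energy, in a conductor-like polarizable continuum model of water, at B3LYP-D3(BJ)/ma-def2-SVP (with p functions on hydrogen); the geometries were optimised in that medium too. The bond orders are of Wiberg's kind, in the IAO basis.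

Keep your eye on the breaking bond, C4-C3: at 25% of the stretch of the path in which the bonds change, the electronic energy at B3LYP-D3(BJ)/ma-def2-SVP (with p functions on hydrogen) in a conductor-like polarizable continuum model of water is 6.2 kcal/mol above the minimum at the reactant end of the path, with C4-C3 at 1.83 Å (bond order 0.67).

At what point of the stretch does C4-C3 pass the middle of its change? C4-C3 reaches half of its change at 48% of the stretch of the path in which the bonds change.

Where does the transition state lie? The transition state comes at 72% of that stretch.

And how far has the bond change come at that transition state? Judged by how far the bond change has come at the transition state, 79% (under 40% early, over 60% late), the transition state is late; the per cent of the stretch says where it lies on the way, which is another measure. Along the path the bonds change in one stage.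

Turn once more to C4-C3, the bond between the ring and the departing carbon: at 74% of the stretch of the path in which the bonds change, the electronic energy at B3LYP-D3(BJ)/ma-def2-SVP (with p functions on hydrogen) in a conductor-like polarizable continuum model of water is 15.5 kcal/mol above the minimum at the reactant end of the path, with C4-C3 at 2.35 Å (bond order 0.17). At 74% of that stretch the path is not yet at its end: the energy there lies 4.0 kcal/mol above the minimum at the product end of the path. The calculation finds an 11.5 kcal/mol reaction energy in electronic energy between the minima at the two ends of the path at B3LYP-D3(BJ)/ma-def2-SVP (with p functions on hydrogen) in a conductor-like polarizable continuum model of water.

How high is the barrier for this step? The path has a barrier that comes to 15.5 kcal/mol in electronic energy above the minimum at the reactant end of the path at B3LYP-D3(BJ)/ma-def2-SVP (with p functions on hydrogen) in a conductor-like polarizable continuum model of water. Beside it stands a barrier that comes to 19.7 kcal/mol in electronic energy above the minimum at the reactant end of the path at ωB97M-V/def2-TZVP//B3LYP-D3(BJ)/ma-def2-SVP (with p functions on hydrogen) in a conductor-like polarizable continuum model of water.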